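How close did a forecast made from the structures alone come on this step?

Let us begin with what the forecaster could see, and what it could not. It had the two structures, the bonds that change, the level, the medium and the question being asked. Every energy, length and charge of the calculation stayed hidden from it. So look at the same drawing first.

The reaction as drawn runs `CC(=O)[C:5]#[N+:8][N-:4]C.FC(F)(F)OC[C:2]#[CH:1]>>CC(=O)[c:5]1[n:8][n:4](C)[c:2](COC(F)(F)F)[cH:1]1`.

As drawn, from left to right, this step is a 1,3-dipolar cycloaddition of a nitrile imine to an alkyne.

Partner A is `C[N-:4][N+:8]#[C:5]C(C)=O`, which bears N4, C5 and N8, and partner B is `[CH:1]#[C:2]COC(F)(F)F`, which bears C1 and C2.

Now read the atoms off the drawing. C5 bears the acetyl group, N4 bears the methyl group, and N8 sits between them. C2 bears a methylene group carrying the trifluoromethoxy group, and C1 is the terminal carbon with its hydrogen. Two bonds form, C5-C1 and N4-C2. The drawn product holds a ring of five atoms: C5, N8, N4, C2 and C1.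

From there the forecaster began with the substituents. It reasoned that the acetyl group would pull electron density out of the dipole. The forecaster concluded that partner A would act as the electrophile and partner B as the nucleophile through C1. It judged C5 to be the site of the largest orbital coefficient. The forecaster thought that nitrogen was the less reactive terminus and that C2 was the encumbered end of the alkyne. It expected C5-C1 to be the shorter of the two forming bonds at the transition state, and it guessed a definite length for each. The forecaster reasoned that the large energy gain of forming the product would place the transition state early. It inferred a definite barrier above the complex from the high energy of the dipole.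

Now we can open the calculation, starting with the geometry of the saddle point, which has a single imaginary frequency of 315i cm-1.

The optimised structure places C5-C1 at 2.25 Å at the transition state. The forecast of 2.22 Å for C5-C1 came out 0.03 Å too short, which counts as a hit.

The second new bond comes next, with N4-C2 at 2.62 Å. On this distance, the forecast of 2.52 Å for N4-C2 came out 0.10 Å too short, which counts as a hit.

What does the motion across the saddle look like? Of the stretching of the two forming bonds in the imaginary mode, C5-C1 makes up 83%.

Energies come next, and energies are given in enthalpy at M06-2X/def2-TZVP//B3LYP-D3(BJ)/def2-SVP in the gas phase and a barrier is counted from the complex of the two partners, unless something else is named. Start with the whole step, which has a -105.0 kcal/mol reaction energy at M06-2X/def2-TZVP//B3LYP-D3(BJ)/def2-SVP in the gas phase, in enthalpy, between the minima at the two ends of the path.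

What does it cost to bend the two partners into their saddle-point shapes? The electronic distortion energy of partner A at B3LYP-D3(BJ)/def2-SVP in the gas phase, 10.9 kcal/mol, is larger than that of partner B, 3.0 kcal/mol. Set against that cost is an electronic interaction energy of -15.8 kcal/mol between the two distorted partners at the transition state at B3LYP-D3(BJ)/def2-SVP in the gas phase.

So how high is the climb from the complex? On the geometries optimised at B3LYP-D3(BJ)/def2-SVP, the saddle point's and those of the minima on both sides, the barrier in enthalpy above the complex of the two partners in the gas phase comes to 7.7 kcal/mol at B3LYP-D3(BJ)/def2-SVP, 9.9 kcal/mol at M06-2X/6-311+G(d,p), 9.3 kcal/mol at ωB97M-V/def2-TZVP, 10.1 kcal/mol at ωB97X-D/def2-TZVP and 10.1 kcal/mol at M06-2X/def2-TZVP. The blind forecast of 12.5 kcal/mol for the barrier in enthalpy above the complex of the two partners at M06-2X/def2-TZVP//B3LYP-D3(BJ)/def2-SVP in the gas phase came out 2.4 kcal/mol too high.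

One question remains: what does the transition state look like? The path runs in one stage. To follow the bonds along that path we need one convention: charges are IAO charges and bond orders are Wiberg bond orders in the IAO basis, at B3LYP-D3(BJ)/def2-SVP.

At the saddle point the two new bonds show a C5-C1 bond order of 0.21 at the transition state and an N4-C2 bond order of 0.11. The bonds already present between the ring atoms show an N8-N4 bond order of 1.55, a C5-N8 bond order of 1.98 and a C1-C2 bond order of 2.67.

Measured against the whole path, C5-C1 has made 16% of its change in bond order, and N4-C2 has made 9% of its change in bond order. On average the two forming bonds stand at 13% of their change in bond order. The blind forecast that the transition state would be early holds: the transition state is early.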